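A: The forecaster saw only the drawn structures, the list of bonds that change, the level and the medium. It saw no energy and no geometry from the calculation. The reactant is `C=N[C:8](=O)[CH:2](C)[N:5]=[O:1]` and the product is `C=NC(=O)/[N+]([O-])=C\C`.

B: What can be read off the drawing?

A: In the reactant C8 is the carbonyl carbon, and it is bonded to C2. C2 also bears a methyl group and the nitroso nitrogen N5, which is doubly bonded to O1. In the product the acyl carbon sits on nitrogen: C8-N5 forms and C2-C8 breaks. C2-N5 rises to a double bond, N5-O1 drops to a single bond, and the drawing puts a formal positive charge on N5 and a negative one on O1.

B: So the acyl group moves to the neighbouring atom. How did the forecaster get from there to a barrier?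

A: The forecaster pictured the lone pair on N5 attacking C8 while the bond to C2 loosens. It reasoned that C8 would bridge C2 and N5 in a three-membered arrangement at the saddle point. The forecaster judged the acyl carbon a more willing migrator than an alkyl group would be. Against that, the forecaster thought the nitroso nitrogen a weak nucleophile, and it reasoned that a carbon-carbon single bond would have to break without help from the rest of the molecule. From these points it expected a costly climb.

B: And where on the path did it put the saddle point?

A: The forecaster assumed a conjugated product of about the same energy as the reactant. It therefore expected a saddle point in the middle of the path, with both bonds partly made and partly broken, and it guessed the two lengths accordingly.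

B: Then take the geometry of the calculation, starting with the new bond.

A: The optimised saddle point has C8-N5 at 1.69 Å at the transition state, against C8-N5 at 1.52 Å at the product end of the path. On that length, the blind forecast of 1.90 Å for C8-N5 at the transition state is 0.21 Å longer than the calculated value.

B: What of the bond that goes?

A: It starts with C2-C8 at 1.53 Å at the reactant end of the path, and the saddle point shows C2-C8 at 1.89 Å at the transition state. The forecast of 1.95 Å for C2-C8 is 0.06 Å longer than the calculated value and counts as a hit.

B: Is the motion there really that of these two bonds?

A: The structure has a single imaginary frequency of 526i cm-1. Within that mode, C8-N5 makes up 49% of the stretching of the two forming and breaking bonds in the imaginary mode, and C2-C8 makes up 51% of the stretching of the two forming and breaking bonds in the imaginary mode.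

B: How far have the bonds come, counted in bond order?

A: A convention is needed here: by bond order is meant the Wiberg bond order in the IAO basis, by charge the IAO charge, at B3LYP-D3(BJ)/def2-SVP. The calculation finds a C8-N5 bond order of 0.53 at the transition state and a C2-C8 bond order of 0.43. The two bonds that only change their order show a C2-N5 bond order of 1.19 and an N5-O1 bond order of 1.52. As an overall figure, the two forming and breaking bonds have made 60% of their change in bond order on average.

B: Where does that place the saddle point?

A: The blind forecast that the transition state would be central holds: this is a central transition state.

B: Now the energies. Under which convention?

A: For all of them, the level is ωB97M-V/def2-TZVP//B3LYP-D3(BJ)/def2-SVP in the gas phase and the energies are given in electronic energy, unless something else is named; a barrier is counted from the minimum at the reactant end of the path. Between the two ends there is a reaction energy in electronic energy between the minima at the two ends of the path at ωB97M-V/def2-TZVP//B3LYP-D3(BJ)/def2-SVP in the gas phase that comes to -0.4 kcal/mol.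

B: How high is the climb?

A: The migration meets a barrier of 43.2 kcal/mol in electronic energy above the minimum at the reactant end of the path at ωB97M-V/def2-TZVP//B3LYP-D3(BJ)/def2-SVP in the gas phase. Regarding that height, the blind forecast of 38.0 kcal/mol for the barrier in electronic energy above the minimum at the reactant end of the path at ωB97M-V/def2-TZVP//B3LYP-D3(BJ)/def2-SVP in the gas phase lies 5.2 kcal/mol under the calculated value.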